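The forecaster in this case had the structures of the two molecules and of the product, the list of bonds that change, the level of theory and the medium; it had no energy, no length and no charge from the calculation. The reaction as drawn is `C=[C:2]=[O:8].C[Si](C)(C)[CH:6]=[C:1]=O>>C=[C:2]1[O:8][C:1](=O)[C@@H:6]1[Si](C)(C)C`. The step drawn here, read from left to right, is a [2+2] cycloaddition of two ketenes to a 4-alkylidene beta-lactone (the diketene type). In the naming used throughout this discussion, partner A is `C=[C:2]=[O:8]`, which bears C2 and O8, and partner B is `C[Si](C)(C)[CH:6]=[C:1]=O`, which bears C1 and C6. The product holds a four-membered ring. Within it, C2 bears a methylene end, C1 keeps its carbonyl oxygen, and C6 bears the trimethylsilyl group and one hydrogen. C6-C2 and C1-O8 are the new bonds. C6-C1 drops to a single bond, and C2-O8 drops to a single bond as well.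

The forecaster reasoned that the two new bonds would not form symmetrically and simultaneously. It reasoned that the terminal carbon of a ketene would act as the nucleophilic end and the central carbon as the electrophilic end. It thought that C6 would therefore attack C2, with the silyl group pushing electron density toward C6. The forecaster expected C6-C2 to stand at a typical partially formed distance at the saddle point, and it expected C1-O8 to be much longer. The forecaster argued that C1-O8 would close later, as the zwitterionic character collapsed into the ring. It concluded that a transition state with one bond partly formed and the other only started would be central. The forecaster thought that the silyl group would stabilise the ketene unit and make the silylketene reluctant to dimerise. It expected a barrier above that of a bare ketene pair for that reason. The forecaster concluded with one figure for the barrier in free energy.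

The calculation locates a saddle point with a single imaginary frequency of 491i cm-1. The path has a single stage. The optimised structure has C6-C2 measuring 1.70 Å at the transition state. The forecast of 2.05 Å for C6-C2 was 0.35 Å too long. At the other forming contact stands C1-O8 measuring 2.28 Å. The forecast of 2.50 Å for C1-O8 was 0.22 Å too long. The closed ring then has C6-C2 measuring 1.51 Å at the product end of the path and C1-O8 measuring 1.40 Å.

The next question is the state of the bonds at the saddle point. By bond order is meant the Wiberg bond order in the IAO basis, by charge the IAO charge, at B3LYP-D3(BJ)/def2-SVP. The saddle point shows a C6-C2 bond order of 0.68 at the transition state and a C1-O8 bond order of 0.16. Of the two bonds present from the start, the same structure has a C6-C1 bond order of 1.28 and a C2-O8 bond order of 1.45. C6-C2 has covered 67% of the way to its product bond order, and C1-O8 has covered 16% of the way to its product bond order. On average the two forming bonds stand at 42% of their change in bond order. The blind forecast that the transition state would be central holds: this is a central transition state. Along the path C6-C2 changes before C1-O8. A further view comes from the motion across the saddle point, where C6-C2 makes up 35% of the stretching of the two forming bonds in the imaginary mode, and C1-O8 makes up 65% of the stretching of the two forming bonds in the imaginary mode.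

Across the pair, partner B has given up 0.49 e of charge at the transition state, and partner A has taken up 0.49 e of charge at the transition state. In the frontier orbitals, the gap from the HOMO of partner A to the LUMO of partner B at B3LYP-D3(BJ)/def2-SVP, 6.0 eV, is larger than the gap from the HOMO of partner B to the LUMO of partner A at B3LYP-D3(BJ)/def2-SVP, 5.4 eV.

Energy enters only now. Barriers are counted from the separated molecules; unless something else is named they are given in free energy (harmonic, 1 M), in the gas phase, at M06-2X/def2-TZVP//B3LYP-D3(BJ)/def2-SVP. A breakdown of the electronic cost is available: the 30.7 kcal/mol of electronic energy to distort partner A, the 12.3 kcal/mol of electronic energy to distort partner B and the electronic interaction energy of -19.2 kcal/mol between them add up to the barrier of 23.8 kcal/mol in electronic energy above the separated molecules at B3LYP-D3(BJ)/def2-SVP in the gas phase. Two further media can be set beside this figure. Going from the gas phase to the SMD (solvation model based on density) continuum model of toluene at B3LYP-D3(BJ)/def2-SVP, in electronic energy, lowers the barrier, counted from the separated molecules, by 3.1 kcal/mol. Going from the gas phase to the SMD (solvation model based on density) continuum model of acetonitrile at B3LYP-D3(BJ)/def2-SVP, in electronic energy, lowers the barrier, counted from the separated molecules, by 6.9 kcal/mol. The step as a whole carries a -4.3 kcal/mol reaction energy in free energy (harmonic, 1 M) between the separate, relaxed molecules of the two sides at M06-2X/def2-TZVP//B3LYP-D3(BJ)/def2-SVP in the gas phase. For the climb to the saddle point, the barrier in free energy (harmonic, 1 M) above the separated molecules in the gas phase, always with the saddle point and the minima on both sides as optimised at B3LYP-D3(BJ)/def2-SVP, comes to 36.0 kcal/mol at B3LYP-D3(BJ)/def2-SVP, 36.8 kcal/mol at M06-2X/6-31G(d), 37.4 kcal/mol at ωB97X-D/6-311+G(d,p), 36.9 kcal/mol at ωB97X-D/def2-SVP and 38.9 kcal/mol at M06-2X/def2-TZVP. The blind forecast of 31.0 kcal/mol for the barrier in free energy (harmonic, 1 M) above the separated molecules at M06-2X/def2-TZVP//B3LYP-D3(BJ)/def2-SVP in the gas phase was 7.9 kcal/mol too low.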